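The bonds to make and break in `C[C:9](=[S:8])[O:3][c:4]1cccc(-c2cccnc2)c1>>C[C:9]([S:8][c:4]1cccc(-c2cccnc2)c1)=[O:3]` are these: C4-S8 forms and C4-O3 breaks. I read the atoms one by one. C4 is a carbon of the benzene ring, and a pyridine ring sits on that ring meta to C4. C9 carries a methyl group, O3 and S8. On the left, C4 holds O3, and S8 is bound to C9 alone. On the right, C4 holds S8, and O3 is bound to C9 alone. O3-C9 rises to a double bond. C9-S8 drops to a single bond.

The step drawn here, read from left to right, is a 1,3 shift of an aryl group from oxygen to sulfur in O-aryl thiono compounds.

Now my questions. How high is the saddle point on this path? What happens to that height as I change the kind of energy? Where does the step end?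

I need a convention now: unless something else is named, barriers are counted from the reactant at its lowest located minimum and given in electronic energy, in the gas phase, at ωB97M-V/def2-TZVP//B3LYP-D3(BJ)/def2-SVP. I start with the bare electronic energy. The calculation finds a 43.7 kcal/mol barrier above the reactant at its lowest located minimum, in electronic energy at ωB97M-V/def2-TZVP//B3LYP-D3(BJ)/def2-SVP in the gas phase.

Next I take in the zero-point energy. This saddle point then carries a 41.9 kcal/mol barrier above the reactant at its lowest located minimum, in electronic energy with zero-point energy at ωB97M-V/def2-TZVP//B3LYP-D3(BJ)/def2-SVP in the gas phase. I move on to enthalpy. My note for it is a 41.9 kcal/mol barrier above the reactant at its lowest located minimum, in enthalpy at ωB97M-V/def2-TZVP//B3LYP-D3(BJ)/def2-SVP in the gas phase. Then comes free energy. In the harmonic treatment, the computed value is a 41.8 kcal/mol barrier above the reactant at its lowest located minimum, in free energy (harmonic, 1 atm) at ωB97M-V/def2-TZVP//B3LYP-D3(BJ)/def2-SVP in the gas phase.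

The low modes are next. The treatment of low modes after Grimme gives each vibration an entropy between that of a harmonic oscillator and that of a free rotor, the softer the vibration the closer to the rotor, while zero-point energy and enthalpy stay harmonic. With it, I write a 41.9 kcal/mol barrier above the reactant at its lowest located minimum, in free energy (low modes after Grimme, 1 atm) at ωB97M-V/def2-TZVP//B3LYP-D3(BJ)/def2-SVP in the gas phase.

The standard state is my last switch. I take the harmonic case again and note a 41.8 kcal/mol barrier above the reactant at its lowest located minimum, in free energy (harmonic, 1 M) at ωB97M-V/def2-TZVP//B3LYP-D3(BJ)/def2-SVP in the gas phase. The Grimme case gets the same switch, and I note a 41.9 kcal/mol barrier above the reactant at its lowest located minimum, in free energy (low modes after Grimme, 1 M) at ωB97M-V/def2-TZVP//B3LYP-D3(BJ)/def2-SVP in the gas phase.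

Where does the step lead? It starts at `CC(=S)Oc1cccc(-c2cccnc2)c1` and ends at `CC(=O)Sc1cccc(-c2cccnc2)c1`.

The path has a reaction energy of -10.5 kcal/mol between the minima at the two ends of the path, in electronic energy at B3LYP-D3(BJ)/def2-SVP in the gas phase.

The step has a reaction energy of -11.8 kcal/mol between the minima at the two ends of the path, in electronic energy at ωB97M-V/def2-TZVP//B3LYP-D3(BJ)/def2-SVP in the gas phase.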